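`[CH2:2]=[N+:6]=[N-:4].COC(=O)O[C:1]1=[CH:3]CCCC1`

Start with the drawing. C1 carries the oxygen of a methyl carbonate group and is double-bonded to C3, which carries one hydrogen. Both alkene carbons belong to a six-membered carbocycle. C2 is the methylene end of the diazo partner, N4 is its terminal nitrogen, and N6 sits between them. The reaction as drawn is `[CH2:2]=[N+:6]=[N-:4].COC(=O)O[C:1]1=[CH:3]CCCC1>>COC(=O)O[C@@:1]12CCCC[C@@H:3]1[CH2:2][N:6]=[N:4]2`.

As drawn, from left to right, this step is a 1,3-dipolar cycloaddition of a diazo compound to an alkene.

C2-C3 and N4-C1 are the new bonds. C3-C1 drops to a single bond. C2-N6 drops to a single bond. The reacting atoms form a ring of five atoms at the transition state.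

From these structures the forecaster expected the oxygen on C1 to feed its lone pair into the alkene and mistakenly thought this would help the reaction along, whereas such donation tends to slow the addition of diazomethane, which favours electron-poor alkenes. The forecaster reasoned that the carbonyl of the carbonate would hold back part of that lone pair, and it thought the supposed help should stay small. It reasoned that the substituent on C1 would get in the way of N4, and that building a quaternary centre at C1 would cost something too. The diazo partner was thought to be a small, reactive dipole. The forecaster concluded that the barrier should land near the middle of the range for additions of such a dipole to simple alkenes. The forecaster reasoned that giving up the alkene pi bond and the cumulated diazo pi system for two new sigma bonds would release a lot of energy. It expected the fused ring system and the lost conjugation between oxygen and alkene to take some of that back.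

Now the height of the saddle point: what follows is electronic energy at ωB97M-V/def2-TZVP on geometries from B3LYP-D3(BJ)/def2-SVP in the gas phase, with each barrier counted from the separated molecules, wherever nothing else is named. The saddle point stands at a 19.7 kcal/mol barrier at ωB97M-V/def2-TZVP//B3LYP-D3(BJ)/def2-SVP in the gas phase, in electronic energy, above the separated molecules. The blind forecast of 13.0 kcal/mol for the barrier in electronic energy above the separated molecules at ωB97M-V/def2-TZVP//B3LYP-D3(BJ)/def2-SVP in the gas phase came out 6.7 kcal/mol too low.

That is only the first rung of a ladder of energies for one and the same saddle point. The next rung is a 21.6 kcal/mol barrier at ωB97M-V/def2-TZVP//B3LYP-D3(BJ)/def2-SVP in the gas phase, in electronic energy with zero-point energy, above the separated molecules. Enthalpy comes after it, with a 20.7 kcal/mol barrier at ωB97M-V/def2-TZVP//B3LYP-D3(BJ)/def2-SVP in the gas phase, in enthalpy, above the separated molecules.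

The free energy of activation is the gap in Gibbs free energy between the transition state and the reactants, the quantity on which a rate constant depends. The harmonic treatment gives a 34.0 kcal/mol barrier at ωB97M-V/def2-TZVP//B3LYP-D3(BJ)/def2-SVP in the gas phase, in free energy (harmonic, 1 atm), above the separated molecules. Handling the low modes separately gives a 34.0 kcal/mol barrier at ωB97M-V/def2-TZVP//B3LYP-D3(BJ)/def2-SVP in the gas phase, in free energy (low modes after Grimme, 1 atm), above the separated molecules. The standard state is the last switch, and it leaves a 32.1 kcal/mol barrier at ωB97M-V/def2-TZVP//B3LYP-D3(BJ)/def2-SVP in the gas phase, in free energy (low modes after Grimme, 1 M), above the separated molecules.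

Now for where the step leads. The path ends with a reaction energy of -31.6 kcal/mol at ωB97M-V/def2-TZVP//B3LYP-D3(BJ)/def2-SVP in the gas phase, in electronic energy, between the minima at the two ends of the path. The geometry method returns a reaction energy of -23.7 kcal/mol at B3LYP-D3(BJ)/def2-SVP in the gas phase, in electronic energy, between the minima at the two ends of the path. The relaxed partners give a reaction energy of -38.4 kcal/mol at ωB97M-V/def2-TZVP//B3LYP-D3(BJ)/def2-SVP in the gas phase, in electronic energy, between the separate, relaxed molecules of the two sides. The blind forecast of -38.0 kcal/mol for the reaction energy in electronic energy between the separate, relaxed molecules of the two sides at ωB97M-V/def2-TZVP//B3LYP-D3(BJ)/def2-SVP in the gas phase came out 0.4 kcal/mol too high, which counts as a hit.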